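`C[C:8](=[CH2:9])[CH2:6][S@@:2](C)=[N:7]S(=O)(=O)c1ccco1`

Sulfur S2 carries a methyl group and the methylene carbon C6, and it is double-bonded to N7, which bears a sulfonyl group with a furan ring. C6 is joined to C8, which holds a methyl group and is double-bonded to the terminal methylene carbon C9. The reaction as drawn is `C[C:8](=[CH2:9])[CH2:6][S@@:2](C)=[N:7]S(=O)(=O)c1ccco1>>C[C:8]([CH2:9][N:7](S(=O)(=O)c1ccco1)[S:2]C)=[CH2:6]`.

As drawn, from left to right, this step is a [2,3] rearrangement of an allyl sulfilimine to an N-allyl sulfenamide.

C6-S2 breaks and C9-N7 forms. C8-C6 rises to a double bond, and C9-C8 and S2-N7 drop to single bonds.

The forecaster reasoned that the sulfonyl group would make the nitrogen less nucleophilic and raise the barrier. The methyl group on C8 was expected to lower it by stabilising the developing C8-C6 double bond and the partial positive character at C8, though placing that charge on C8 was probably a mistake, as an allyl unit carries it mainly on its end carbons. The sulfur-carbon bond to the allylic carbon should cost little to break. The forecaster judged that these effects would partly offset each other.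

The forecaster pictured the reactant as a positively charged sulfur bonded to a negatively charged nitrogen. The forecaster reasoned that losing this charge separation would make the step downhill. The alkene is equally substituted in reactant and product, but the forecaster mistakenly counted on a more substituted alkene to add to that gain. Stabilisation of the nitrogen anion by the sulfonyl group should temper it.

The calculation's energies from here on belong to the setting, unless another is named: electronic energy, ωB97M-V/def2-TZVP//B3LYP-D3(BJ)/def2-SVP, the gas phase, with a barrier measured from the reactant at its lowest located minimum. At the saddle point the calculation finds a 21.3 kcal/mol barrier above the reactant at its lowest located minimum, in electronic energy at ωB97M-V/def2-TZVP//B3LYP-D3(BJ)/def2-SVP in the gas phase. The blind forecast of 19.0 kcal/mol for the barrier in electronic energy above the reactant at its lowest located minimum at ωB97M-V/def2-TZVP//B3LYP-D3(BJ)/def2-SVP in the gas phase proved 2.3 kcal/mol too low.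

Zero-point energy comes next, with a 20.5 kcal/mol barrier above the reactant at its lowest located minimum, in electronic energy with zero-point energy at ωB97M-V/def2-TZVP//B3LYP-D3(BJ)/def2-SVP in the gas phase. The step to enthalpy gives a 20.3 kcal/mol barrier above the reactant at its lowest located minimum, in enthalpy at ωB97M-V/def2-TZVP//B3LYP-D3(BJ)/def2-SVP in the gas phase. Turning to free energy, the saddle point stands at a 20.7 kcal/mol barrier above the reactant at its lowest located minimum, in free energy (harmonic, 1 atm) at ωB97M-V/def2-TZVP//B3LYP-D3(BJ)/def2-SVP in the gas phase.

The treatment of low modes after Grimme gives each vibration an entropy between that of a harmonic oscillator and that of a free rotor, closer to the rotor the softer the vibration, while zero-point energy and enthalpy stay harmonic. This treatment yields a 20.6 kcal/mol barrier above the reactant at its lowest located minimum, in free energy (low modes after Grimme, 1 atm) at ωB97M-V/def2-TZVP//B3LYP-D3(BJ)/def2-SVP in the gas phase.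

The geometries can also be kept while the method changes. Level after level on the same structures (the saddle point and the minima on both sides, from B3LYP-D3(BJ)/def2-SVP), the barrier in electronic energy above the reactant at its lowest located minimum in the gas phase reads 9.2 kcal/mol at B3LYP-D3(BJ)/def2-SVP, 16.6 kcal/mol at ωB97X-D/6-311+G(d,p), 15.6 kcal/mol at ωB97X-D/def2-SVP, 21.1 kcal/mol at ωB97X-D/def2-TZVP and 21.3 kcal/mol at ωB97M-V/def2-TZVP.

Continuum solvent enters last. The barrier, counted from the reactant at its lowest located minimum, rises by 1.4 kcal/mol on the way from the gas phase into the SMD (solvation model based on density) continuum model of toluene, at B3LYP-D3(BJ)/def2-SVP, in electronic energy. Likewise, the barrier, counted from the reactant at its lowest located minimum, rises by 3.5 kcal/mol on the way from the gas phase into the SMD (solvation model based on density) continuum model of acetonitrile, at B3LYP-D3(BJ)/def2-SVP, in electronic energy.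

The step leads to the sulfenamide `C=C(C)CN(SC)S(=O)(=O)c1ccco1`. The step delivers a reaction energy that comes to -14.4 kcal/mol between the minima at the two ends of the path, in electronic energy at ωB97M-V/def2-TZVP//B3LYP-D3(BJ)/def2-SVP in the gas phase. The step also has a reaction energy that comes to -16.8 kcal/mol between the reactant and the product, each at its lowest located minimum, in electronic energy at ωB97M-V/def2-TZVP//B3LYP-D3(BJ)/def2-SVP in the gas phase. The blind forecast of -24.0 kcal/mol for the reaction energy in electronic energy between the reactant and the product, each at its lowest located minimum at ωB97M-V/def2-TZVP//B3LYP-D3(BJ)/def2-SVP in the gas phase proved 7.2 kcal/mol too low.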